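The diene `[CH2:9]=[CH:7][C:5](=[CH2:3])C(F)(F)F` carries a trifluoromethyl group on C5, one of its two inner carbons. C5 is bonded to the methylene end C3 and to C7, and C7 is joined to the other methylene end, C9. So C3 and C9 are both bare methylene ends; C3 is bonded straight to C5, and C9 reaches it through C7. The dienophile `CC(=O)/[CH:4]=[CH:6]/Cl` has an acetyl group on C4 and a chlorine on C6, drawn trans across C4-C6.

The fork is about which end meets which. In the para paths C9-C4 forms and C3-C6 forms. In the meta paths C9-C6 forms and C3-C4 forms. With labels, one para path reads `FC(F)(F)[C:5]([CH:7]=[CH2:9])=[CH2:3].CC(=O)/[CH:4]=[CH:6]/Cl>>CC(=O)[C@H:4]1[CH2:9][CH:7]=[C:5](C(F)(F)F)[CH2:3][C@@H:6]1Cl`. The drawn products all have a ring of six atoms. In all four, C7-C5 rises to a double bond, and C9-C7, C5-C3 and C4-C6 each drop to a single bond. Each way of joining the ends comes in two shapes, endo and exo, and in all four transition states the acetyl carbonyl group is s-cis to the C4-C6 double bond. That makes four names: exo para to `CC(=O)[C@H]1CC=C(C(F)(F)F)C[C@@H]1Cl`, endo para to `CC(=O)[C@@H]1CC=C(C(F)(F)F)C[C@H]1Cl`, endo meta to `CC(=O)[C@H]1CC(C(F)(F)F)=CC[C@@H]1Cl` and exo meta to `CC(=O)[C@@H]1CC(C(F)(F)F)=CC[C@H]1Cl`. The para products are drawn as mirror images of each other, as are the meta products, but the hand drawn is arbitrary: each path gives both enantiomers.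

Now what one would expect from the structures alone. The forecaster reasoned that the trifluoromethyl group would polarize the diene. It reasoned that C9 would hold the larger share of the highest filled orbital and that C3 would hold the larger share of the lowest empty orbital. The forecaster expected the acetyl group to make C6 the more electrophilic end, and the chlorine lone pair should raise the filled orbital mainly on C4. Both pairings should then point the same way: C9 with C6 and C3 with C4. That should put the meta paths below the para paths. The forecaster argued that the endo approach would gain an attractive contact from the carbonyl and that the exo approach would lack it. It judged that endo would lie below exo for each way of joining the ends and that the gap between meta and para would be the larger effect. The forecaster expected that the barriers would rise from endo meta through exo meta and endo para to exo para.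

One note before any energy: the level is ωB97M-V/def2-TZVP//B3LYP-D3(BJ)/def2-SVP in the gas phase and the energies are given in electronic energy, unless something else is named; a barrier is counted from the separated molecules. The blind forecast that the barriers would rise in the order the endo meta path, the exo meta path, the endo para path and the exo para path stays open: the calculation does not settle it: in rising order of the barrier in electronic energy above the separated molecules at ωB97M-V/def2-TZVP//B3LYP-D3(BJ)/def2-SVP in the gas phase: the endo meta path, 15.6 kcal/mol, and the endo para path, 16.1 kcal/mol, and the exo meta path, 16.4 kcal/mol, and the exo para path, 16.6 kcal/mol, about the same. Across the four paths the calculation has a range of 1.0 kcal/mol between the lowest and the highest value of the barrier in electronic energy above the separated molecules at ωB97M-V/def2-TZVP//B3LYP-D3(BJ)/def2-SVP in the gas phase in the series.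

Now into the transition states. The bond orders are of Wiberg's kind, in the IAO basis, at B3LYP-D3(BJ)/def2-SVP.

Start with the para pair, where C9-C4 and C3-C6 are the new bonds. The optimised geometry shows C9-C4 at 2.40 Å and C3-C6 at 2.12 Å at the transition state of the exo para path. In bond order, C9-C4 has made 29% of its change in bond order, and C3-C6 has made 41% of its change in bond order. The other para shape has C9-C4 at 2.44 Å and C3-C6 at 2.11 Å at the transition state of the endo para path. Here C9-C4 has made 26% of its change in bond order, and C3-C6 has made 43% of its change in bond order. Setting the two bonds of that structure side by side, C3-C6 is further along than C9-C4 at the transition state of the endo para path.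

Turn to the meta pair, where the new bonds are C9-C6 and C3-C4. The computed structure of one shape has C9-C6 at 2.17 Å and C3-C4 at 2.38 Å at the transition state of the endo meta path. On the bond orders, C9-C6 has made 39% of its change in bond order, and C3-C4 has made 28% of its change in bond order. The remaining structure has C9-C6 at 2.17 Å and C3-C4 at 2.36 Å at the transition state of the exo meta path. Its bond orders say that C9-C6 has made 38% of its change in bond order, and C3-C4 has made 30% of its change in bond order.

Placing the four on the path from reactants to product, the transition state is early in all four paths.

Back to the barriers. The barrier in electronic energy above the separated molecules at ωB97M-V/def2-TZVP//B3LYP-D3(BJ)/def2-SVP in the gas phase of the endo meta path and that of the endo para path lie 0.5 kcal/mol apart, which counts as about the same. The endo meta path and the endo para path lie too close to name a winner. Within the meta pair, the barrier in electronic energy above the separated molecules at ωB97M-V/def2-TZVP//B3LYP-D3(BJ)/def2-SVP in the gas phase of the exo meta path and that of the endo meta path lie 0.8 kcal/mol apart, which counts as about the same.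

Last, the products. In rising order of the reaction energy in electronic energy between the separate, relaxed molecules of the two sides at ωB97M-V/def2-TZVP//B3LYP-D3(BJ)/def2-SVP in the gas phase: the endo meta path, -51.7 kcal/mol, and the exo meta path, -51.7 kcal/mol, and the endo para path, -51.1 kcal/mol, and the exo para path, -51.1 kcal/mol, about the same.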